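We start at the reactant end of the path, with the structure on the board, and we read it from left to right. Here is the step as drawn: `C[C:7]#[N+:3][CH-:9]/[C:8](C)=[C:5](/c1ccccc1)[CH3:1]>>C/[CH:7]=[N:3]/[CH:9]=[C:8](/C)[C:5](c1ccccc1)=[CH2:1]`

On the left, C7 is the nitrile carbon: it carries a methyl group and a triple bond to N3, and N3 bears the formal plus charge. N3 is joined to C9, a carbon with one hydrogen and the formal minus charge. C9 is joined to C8, which carries a methyl group and a double bond to C5. C5 carries the phenyl ring and the methyl group of C1, and H1 is one of the three hydrogens on C1. So the chain runs C1, C5, C8, C9, N3, C7, with H1 on the carbon at one end and the nitrile carbon at the other.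

The step drawn here, read from left to right, is a [1,6] shift of hydrogen from a methyl group, cis to the dipole on the far carbon of the vinyl group, to the nitrile carbon of a C-vinyl nitrile ylide, giving a 2-azatriene.

Now we read the right side of the arrow. C7 holds the former H1, its methyl group and a double bond to N3, and the formal charges are gone. H1-C7 forms and H1-C1 breaks. Along the chain, C1-C5 rises to a double bond, C8-C9 rises to a double bond, and C5-C8 drops to a single bond. C5 now carries the phenyl ring and a methylene end, C1.

Two conventions go on the board. Unless something else is named, barriers are counted from the minimum at the reactant end of the path and given in electronic energy, in the gas phase, at B3LYP-D3(BJ)/def2-SVP. Bond orders are Wiberg bond orders in the IAO basis.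

We turn to H1 and its two carbons, C1 and C7: at 51% of the stretch of the path in which the bonds change, the electronic energy at B3LYP-D3(BJ)/def2-SVP in the gas phase is 8.7 kcal/mol above the minimum at the reactant end of the path, with H1-C7 at 1.56 Å (bond order 0.26), H1-C1 at 1.21 Å (0.67).

How high is the barrier for the passage of H1 from C1 to C7? The calculation gives a 9.1 kcal/mol barrier at B3LYP-D3(BJ)/def2-SVP in the gas phase, in electronic energy, above the minimum at the reactant end of the path. Right beside it stands a 12.7 kcal/mol barrier at ωB97M-V/def2-TZVP//B3LYP-D3(BJ)/def2-SVP in the gas phase, in electronic energy, above the minimum at the reactant end of the path.

Where does the transition state lie for this transfer of H1? The transition state is reached at 56% of the stretch of the path in which the bonds change. And how far have H1-C1 and H1-C7 changed at that point? At the transition state the two forming and breaking bonds stand, on average, at 40% of their change in bond order; under 40% counts as early and over 60% as late, so it is central; the per cent of the stretch measures something else, the place on the way. The path has a single stage.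

Then we come back to H1 and its two carbons, C7 and C1: at 99% of the stretch of the path in which the bonds change, the electronic energy at B3LYP-D3(BJ)/def2-SVP in the gas phase is 6.8 kcal/mol below the minimum at the reactant end of the path, with H1-C7 at 1.10 Å (bond order 0.87), H1-C1 at 2.01 Å (0.04).

The path goes on beyond the point at 99% of that stretch: the energy there is still 13.8 kcal/mol above the minimum at the product end of the path. The step as a whole carries a reaction energy of -20.6 kcal/mol at B3LYP-D3(BJ)/def2-SVP in the gas phase, in electronic energy, between the minima at the two ends of the path.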